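Two bonds have to be made and one broken in `C/[CH:6]=[CH:8]\[CH3:4].N[N:5]=[CH2:3]>>C[CH:6]([CH2:3][NH:5]N)[CH:8]=[CH2:4]`: C6-C3 forms, H4-N5 forms and C4-H4 breaks. Its class: steps of two public data sets, computed anew, in which bonds between the same elements form, break and change their order in the same pattern.

Which molecules carry these atoms? The alkene is a butene with its two methyl groups cis across the double bond between C6 and C8. C6 bears a hydrogen and an unlabelled methyl group. C8 bears a hydrogen and the other methyl group, whose carbon is C4 and whose three hydrogens include H4. The other molecule is the hydrazone of formaldehyde: C3 is a methylene end, joined by a double bond to N5, and N5 bears an amino group and no hydrogen.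

What becomes of the double bonds? C8-C6 drops to a single bond. C3-N5 drops to a single bond. C4-C8 rises to a double bond.

Which atoms does the change run through? At the saddle point the reacting atoms form a ring of six atoms: C6, C3, N5, H4, C4 and C8. H4 passes from C4 to N5 in the same step in which C3 joins C6.

What is new in the product? C6 now bears its methyl group, its hydrogen, the methylene C3 and a vinyl group made up of C8 and C4. These are four different groups, and the drawn product gives no configuration at C6. N5 now bears C3, the former H4 and the amino group, which makes the product a substituted hydrazine.

Counted from the separated molecules: electronic energies, gas phase, geometries from B3LYP-D3(BJ)/def2-SVP throughout. -7.4 kcal/mol: by so much this step's barrier moves from B3LYP/def2-SVP, 38.2 kcal/mol, to B3LYP-D3(BJ)/def2-SVP, 30.8 kcal/mol. Eight of ten of the 52 steps of its class computed alike show a move between -8.7 kcal/mol and -5.7 kcal/mol, with a median of -6.9 kcal/mol: this step lies inside that span. A next step of this class computed alike: its barrier at B3LYP/def2-SVP plus the class's median, give or take 1.8 kcal/mol, is what to expect at B3LYP-D3(BJ)/def2-SVP: it held in eight of ten or more of these steps. On this step itself 38.2 kcal/mol with the median added gives 31.3 kcal/mol, 0.5 kcal/mol from the 30.8 kcal/mol at B3LYP-D3(BJ)/def2-SVP: within that allowance; taken as it is, the barrier at B3LYP/def2-SVP misses that at B3LYP-D3(BJ)/def2-SVP by 7.4 kcal/mol; this step is itself among the 52 steps counted.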